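`CO[C:6]1=[C:2](OC(C)=O)[CH2:4][N:1]=[N:8][CH2:7]1`

The reactant is a six-membered ring. Going round it, N1 and N8 are joined by a double bond, and each nitrogen carries a methylene carbon: C4 on N1, C7 on N8. These two methylene carbons are attached in turn to C2 and C6, the two atoms of the ring's carbon-carbon double bond. Both of those alkene carbons bear an oxygen group. C6 holds a methoxy group, and C2 holds an acetate ester group through its single-bonded oxygen. The methylene carbons themselves carry hydrogens alone, and neither nitrogen carries a substituent. Each oxygen group therefore stands on the atom next to a carbon that is bound to nitrogen.

The reaction as drawn is `CO[C:6]1=[C:2](OC(C)=O)[CH2:4][N:1]=[N:8][CH2:7]1>>CO[C:6]([C:2](OC(C)=O)=[CH2:4])=[CH2:7].[N:1]#[N:8]`.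

As drawn, from left to right, this step is a retro-Diels-Alder loss of dinitrogen from a 3,6-dihydropyridazine to a diene.

Comparing the two sides of the arrow, C4-N1 and C7-N8 break, and N1 and N8 leave as a separate molecule with a triple bond between them. C4-C2 rises to a double bond, C6-C7 rises to a double bond, and C2-C6 drops to a single bond. The methoxy and ester groups stay on C6 and C2, which become the inner carbons of the diene, with C4 and C7 as its methylene ends.

The bond orders are of Wiberg's kind, in the IAO basis. The drawing leaves two matters open. Where along the path does the transition state lie? And do the two carbon-nitrogen bonds change together or one after the other?

Unless something else is named, an energy here is an electronic energy at B3LYP-D3(BJ)/def2-SVP in the gas phase, and a barrier is counted from the minimum at the reactant end of the path. The atoms to look at are the two methylene carbons and the nitrogens bound to them. At 1% of the stretch of the path in which the bonds change the electronic energy at B3LYP-D3(BJ)/def2-SVP in the gas phase is 3.6 kcal/mol above the minimum at the reactant end of the path, with C4-N1 at 1.53 Å (bond order 0.92), C7-N8 at 1.55 Å (0.91).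

The next place to look is the saddle point, and the same two bonds are the measure there. The transition state lies at 28% of the stretch of the path in which the bonds change. At 28% of the stretch of the path in which the bonds change the electronic energy at B3LYP-D3(BJ)/def2-SVP in the gas phase is 9.1 kcal/mol above the minimum at the reactant end of the path, with C4-N1 at 1.76 Å (bond order 0.65), C7-N8 at 1.84 Å (0.60). The climb to this point is a barrier in electronic energy above the minimum at the reactant end of the path at B3LYP-D3(BJ)/def2-SVP in the gas phase that comes to 9.1 kcal/mol. Beside it stands a barrier in electronic energy above the minimum at the reactant end of the path at ωB97M-V/def2-TZVP//B3LYP-D3(BJ)/def2-SVP in the gas phase that comes to 11.7 kcal/mol. As for its position, judged by how far the bond changes have come, the transition state is early.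

The second question calls for a comparison of the two breaking bonds. C7-N8 and C4-N1 are about equally far along at the transition state. Their progress along the stretch gives a further measure: C4-N1 reaches half of its change at 39% of the stretch of the path in which the bonds change, and C7-N8 reaches half of its change at 36% of that stretch. Over the profile as a whole, the path runs in one stage.

Beyond the saddle point, the two carbon-nitrogen distances are again what to read, along with where the energy now stands relative to the reactant minimum. At 76% of the stretch of the path in which the bonds change the electronic energy at B3LYP-D3(BJ)/def2-SVP in the gas phase is 16.6 kcal/mol below the minimum at the reactant end of the path, with C4-N1 at 2.27 Å (bond order 0.11), C7-N8 at 2.31 Å (0.11). The point at 76% of that stretch is not the path's end: its energy stands 22.2 kcal/mol above the minimum at the product end of the path. The step has a -38.8 kcal/mol reaction energy in electronic energy between the minima at the two ends of the path at B3LYP-D3(BJ)/def2-SVP in the gas phase.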